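`N#CC[C:5]#[N+:6][S-:7].C[C:4](C)=[CH:3]CC#N>>C[C:4]1(C)[C:5](CC#N)=[N:6][S:7][C@H:3]1CC#N`

`[CH:5]#[N+:6][S-:7].C[C:4](C)=[CH:3]CC#N>>C[C:4]1(C)[CH:5]=[N:6][S:7][C@@H:3]1CC#N`

Each of the two reactions drawn here, read from left to right, is a 1,3-dipolar cycloaddition of a nitrile sulfide to an alkene.

In both reactions the alkene is the same molecule, and the cyanomethyl member and the hydrogen member share it unchanged. It carries two methyl groups on C4 and, at the other end of its double bond, a hydrogen atom and a cyanomethyl group on C3. Its partner in each case is a nitrile sulfide, a chain of three atoms, C5, N6 and S7, with a triple bond between C5 and N6, a positive formal charge on N6 and a negative formal charge on S7. Two bonds form in each reaction: C5-C4 and S7-C3. No bond breaks as drawn. C4-C3 drops to a single bond, and C5-N6, drawn triple in the nitrile sulfide, is drawn double in the product. The one group that is changed sits on C5: a cyanomethyl group in the cyanomethyl member, a hydrogen atom in the hydrogen member. C5 is itself a reacting atom, one that gains a bond to C4. Each product holds a five-membered ring of one sulfur, one nitrogen and three carbon atoms. On that ring, C4 bears the two methyl groups and C3 the cyanomethyl group of the alkene.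

Every barrier below is an electronic energy in the gas phase; each structure is the one optimised at B3LYP-D3(BJ)/def2-SVP, whatever the level of its energy; which barrier is the lower is said only for gaps over 1.0 kcal/mol; a barrier means, for both members, the height above the separated molecules.

The barriers at B3LYP-D3(BJ)/def2-SVP are 2.3 kcal/mol for the cyanomethyl member and 5.8 kcal/mol for the hydrogen member: the cyanomethyl member has the lower one, by 3.5 kcal/mol.

The cyanomethyl member's barrier stands at 5.8 kcal/mol and the hydrogen member's at 8.3 kcal/mol at B3LYP-D3(BJ)/def2-TZVP, a gap of 2.5 kcal/mol with the cyanomethyl member as the lower.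

The change from B3LYP-D3(BJ)/def2-SVP to B3LYP-D3(BJ)/def2-TZVP moves the cyanomethyl member's barrier by +3.5 kcal/mol and the hydrogen member's by +2.5 kcal/mol; the gap, the hydrogen member's barrier less the cyanomethyl member's, goes from +3.5 kcal/mol to +2.5 kcal/mol: a move of 1.0 kcal/mol.

For the 522 pairs counted in this class, which 364 reactions make up, a barrier's move has a median size of 2.7 kcal/mol, a gap's move one of 0.4 kcal/mol, and eight of ten gaps move by no more than 0.8 kcal/mol; of the 284 pairs whose gap is called at B3LYP-D3(BJ)/def2-SVP, the order is kept at B3LYP-D3(BJ)/def2-TZVP by 254, turned round by none and too close to call for 30; this pair is among those counted.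

If a further pair of this class is in question, the gap at B3LYP-D3(BJ)/def2-SVP stands for the gap at B3LYP-D3(BJ)/def2-TZVP, give or take 0.8 kcal/mol in eight cases of ten; against a gap's 0.4 kcal/mol, a barrier's own median move is 2.7 kcal/mol: twice as much or more; the 0.8 kcal/mol comes from the spread of the gaps' moves and holds nothing of the error of either level.

Here the gap moves by 1.0 kcal/mol and so lies beyond the 0.8 kcal/mol that eight of ten keep; and the order stands: the lower barrier is the cyanomethyl member's at B3LYP-D3(BJ)/def2-SVP and at B3LYP-D3(BJ)/def2-TZVP.

How often such an estimate holds was counted on some computed cases of the class; for further cases it may hold less often.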